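On seeing `C1CC[S:2]C1.CC[C@@H:7](C)[F:9]>>CC[C@H:7](C)[S+:2]1CCCC1.[F-:9]`, the forecaster thought of the fluorine on C7 and expected the trouble to lie there. As drawn, from left to right, this step is a bimolecular alkylation of a sulfide by an alkyl halide to a sulfonium salt. Partner A is `C1CC[S:2]C1`, which bears S2, and partner B is `CC[C@@H:7](C)[F:9]`, which bears C7 and F9.

Read off the drawing, S2 sits in a five-membered ring with four carbon atoms and has two carbon neighbours. C7 carries a hydrogen, a methyl group, an ethyl group and F9. On the right-hand side S2 has a third carbon neighbour, C7, and a positive charge, while F9 stands alone as a negatively charged ion. The ring is drawn unchanged. So one bond forms, S2-C7, and one breaks, C7-F9.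

The forecaster reasoned that fluoride would be a poor leaving group. It argued that the short, strong carbon-fluorine bond would have to stretch a good deal before the small, hard anion could depart. The forecaster thought that the ethyl and methyl groups on C7 would hinder the approach of the ring sulfur. It reasoned that a neutral pair would have to create charge on its way across. The forecaster expected the separated ions to lie above the complex. It inferred that a transition state on such an uphill step should sit close to the products. It judged that a soft, polarizable sulfur should bond to carbon over a long distance, but that this would help only somewhat. The forecaster concluded that these burdens would all land on the barrier. It expected a late transition state, with the carbon-fluorine bond stretched beyond its normal length and the sulfur-carbon bond still long beside its length in the product.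

How high is the climb, then? Barriers are counted from the complex of the two partners; unless something else is named they are given in electronic energy, in a conductor-like polarizable continuum model of acetonitrile, at ωB97M-V/def2-TZVP//B3LYP-D3(BJ)/ma-def2-SVP (with p functions on hydrogen); the geometries were optimised in that medium too. The overall balance of the step is a 17.5 kcal/mol reaction energy in electronic energy between the minima at the two ends of the path at ωB97M-V/def2-TZVP//B3LYP-D3(BJ)/ma-def2-SVP (with p functions on hydrogen) in a conductor-like polarizable continuum model of acetonitrile. Splitting the saddle point into its two partners shows where the cost sits: the 0.2 kcal/mol of electronic energy to distort partner A, the 42.1 kcal/mol of electronic energy to distort partner B and the electronic interaction energy of -15.0 kcal/mol between them add up to the barrier of 27.3 kcal/mol in electronic energy above the separated molecules at B3LYP-D3(BJ)/ma-def2-SVP (with p functions on hydrogen) in a conductor-like polarizable continuum model of acetonitrile. For the height above the complex, the calculation arrives at a barrier in electronic energy above the complex of the two partners at ωB97M-V/def2-TZVP//B3LYP-D3(BJ)/ma-def2-SVP (with p functions on hydrogen) in a conductor-like polarizable continuum model of acetonitrile that comes to 40.1 kcal/mol. The blind forecast of 37.0 kcal/mol for the barrier in electronic energy above the complex of the two partners at ωB97M-V/def2-TZVP//B3LYP-D3(BJ)/ma-def2-SVP (with p functions on hydrogen) in a conductor-like polarizable continuum model of acetonitrile lies 3.1 kcal/mol under the calculated value.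

Now the geometry of the saddle point. Two points frame the carbon-fluorine bond: a C7-F9 distance of 1.43 Å at the reactant end of the path and a C7-F9 distance of 2.18 Å at the transition state. The forecast of 1.97 Å for C7-F9 is 0.21 Å shorter than the calculated value. For the forming bond the path runs between an S2-C7 distance of 1.87 Å at the product end of the path and an S2-C7 distance of 2.50 Å at the transition state. The forecast of 2.32 Å for S2-C7 is 0.18 Å shorter than the calculated value.

Lengths aside, the bonds can be weighed another way: by bond order is meant the Wiberg bond order in the IAO basis, by charge the IAO charge, at B3LYP-D3(BJ)/ma-def2-SVP (with p functions on hydrogen). On the orbital side, the gap from the HOMO of partner A to the LUMO of partner B at B3LYP-D3(BJ)/ma-def2-SVP (with p functions on hydrogen), 6.6 eV, is smaller than the gap from the HOMO of partner B to the LUMO of partner A at B3LYP-D3(BJ)/ma-def2-SVP (with p functions on hydrogen), 9.1 eV. The sulfur goes from -0.03 e on S2 at the reactant end of the path to 0.21 e on S2 at the transition state. The fluorine goes from -0.39 e on F9 at the reactant end of the path to -0.82 e on F9 at the transition state. Counted by molecule, partner A has given up 0.32 e of charge at the transition state. Then the bond orders at the saddle point: S2-C7 with a bond order of 0.40 at the transition state and C7-F9 with a bond order of 0.22. How far have the two bonds come? S2-C7 has covered 43% of the way to its product bond order, and C7-F9 has covered 75% of the way to its product bond order. On average the two forming and breaking bonds stand at 59% of their change in bond order. That leaves the look of the transition state as a whole. The blind forecast that the transition state would be late does not hold: the saddle point is central.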